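When people quote the barrier of this step, which number do they mean?

To answer that, start with the bonds that have to be made and broken, and read them off the reaction as drawn: `COC[CH:2]=[C:4](C)C.C[C:7](=[O:6])[O:5][OH:9]>>COC[C@H:2]1[C:4](C)(C)[O:9]1.C[C:7]([OH:6])=[O:5]`. On the alkene side, C2-O9 and C4-O9 form, and C2-C4 drops to a single bond. On the peracid side, O9-O5 and O9-H9 break and H9-O6 forms, while C7-O6 drops to a single bond and O5-C7 rises to a double bond. So O9 ends up on the carbon pair, and H9 ends up on O6.

As drawn, from left to right, this step is an epoxidation of an alkene by a peracid (the Prilezhaev reaction).

Between these two ends lies one saddle point, and we can put two questions to it. How high is it? And what happens to that height when we change the kind of energy, or the place where the count starts?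

Let us fix the ground we stand on: read every energy as electronic energy at ωB97M-V/def2-TZVP on geometries from B3LYP-D3(BJ)/def2-SVP in the gas phase unless the sentence names something else, and every barrier as measured from the separated molecules. On that ground the calculation gives a barrier of 19.5 kcal/mol in electronic energy above the separated molecules at ωB97M-V/def2-TZVP//B3LYP-D3(BJ)/def2-SVP in the gas phase.

Now take the kinds of energy one at a time. Zero-point energy is the vibrational energy that a molecule keeps even in its lowest vibrational state. With that term included, the saddle point has a barrier of 19.4 kcal/mol in electronic energy with zero-point energy above the separated molecules at ωB97M-V/def2-TZVP//B3LYP-D3(BJ)/def2-SVP in the gas phase. Enthalpy is the next kind, with a barrier of 19.4 kcal/mol in enthalpy above the separated molecules at ωB97M-V/def2-TZVP//B3LYP-D3(BJ)/def2-SVP in the gas phase. Free energy comes after that, and its harmonic form yields a barrier of 31.5 kcal/mol in free energy (harmonic, 1 atm) above the separated molecules at ωB97M-V/def2-TZVP//B3LYP-D3(BJ)/def2-SVP in the gas phase. With the low modes treated after Grimme, the figure is a barrier of 32.3 kcal/mol in free energy (low modes after Grimme, 1 atm) above the separated molecules at ωB97M-V/def2-TZVP//B3LYP-D3(BJ)/def2-SVP in the gas phase. The standard state is the remaining choice. The harmonic form on the other standard state yields a barrier of 29.6 kcal/mol in free energy (harmonic, 1 M) above the separated molecules at ωB97M-V/def2-TZVP//B3LYP-D3(BJ)/def2-SVP in the gas phase, and the Grimme treatment there yields a barrier of 30.4 kcal/mol in free energy (low modes after Grimme, 1 M) above the separated molecules at ωB97M-V/def2-TZVP//B3LYP-D3(BJ)/def2-SVP in the gas phase.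

Every one of those counts began at the separated molecules. The two partners can also sit together as a complex, and that minimum is a second place to start. How high is the same saddle point from there? Counted from the complex, it has a barrier of 24.8 kcal/mol in electronic energy above the complex of the two partners at ωB97M-V/def2-TZVP//B3LYP-D3(BJ)/def2-SVP in the gas phase. The free energy with Grimme's low modes, counted from that same complex, comes to a barrier of 24.7 kcal/mol in free energy (low modes after Grimme, 1 M) above the complex of the two partners at ωB97M-V/def2-TZVP//B3LYP-D3(BJ)/def2-SVP in the gas phase. Counted from the complex of the two partners the barrier in electronic energy at B3LYP-D3(BJ)/def2-SVP in the gas phase is 8.7 kcal/mol higher than counted from the separated molecules. One caution: in a basis of this size each partner borrows the other's basis functions once the two are close, which lowers the complex and the transition state by a few kcal/mol against the separated molecules (basis-set superposition).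

And where does the step lead? The same path carries a reaction energy of -56.2 kcal/mol in electronic energy between the minima at the two ends of the path at B3LYP-D3(BJ)/def2-SVP in the gas phase. The step ends with a reaction energy of -57.3 kcal/mol in electronic energy between the minima at the two ends of the path at ωB97M-V/def2-TZVP//B3LYP-D3(BJ)/def2-SVP in the gas phase.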